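Two bonds have to form in `FC(F)(F)[C:7]#[N+:9][O-:6].FC(F)(F)Oc1cccc([CH:5]=[O:3])c1>>FC(F)(F)Oc1cccc([C@H:5]2[O:6][N:9]=[C:7](C(F)(F)F)[O:3]2)c1`: C7-O3 and O6-C5. On the left, C7 carries the trifluoromethyl group and is drawn triply bonded to N9, which in turn holds O6. N9 bears a formal positive charge and O6 a formal negative one. C5 is the aldehyde carbon on the aromatic ring, which has the trifluoromethoxy group in the meta position, and C5 is drawn doubly bonded to O3. On the right, the formal charges are gone, O3-C5 drops to a single bond, and C7-N9 is drawn as a double bond. The atoms C5, O6, N9, C7 and O3 now make up a ring of five atoms, and C5 is a stereocentre. The step drawn here, read from left to right, is a 1,3-dipolar cycloaddition of a nitrile oxide to a carbonyl group.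

How high does the saddle point of this step stand above the complex of the two partners? Is that height a single number, and how far does it move when the kind of energy, the level of theory or the medium changes? The starting convention comes first. Unless something else is named, an energy here is an electronic energy at ωB97M-V/def2-TZVP on geometries from B3LYP-D3(BJ)/def2-SVP in the gas phase, and a barrier is counted from the complex of the two partners. The step then has a barrier in electronic energy above the complex of the two partners at ωB97M-V/def2-TZVP//B3LYP-D3(BJ)/def2-SVP in the gas phase that comes to 19.5 kcal/mol.

That is the bare electronic energy, and each further kind of energy starts from it. Zero-point energy is the vibrational energy that a molecule retains even in its lowest vibrational state. Including this term, the step has a barrier in electronic energy with zero-point energy above the complex of the two partners at ωB97M-V/def2-TZVP//B3LYP-D3(BJ)/def2-SVP in the gas phase that comes to 19.3 kcal/mol. Enthalpy comes next, and the step shows a barrier in enthalpy above the complex of the two partners at ωB97M-V/def2-TZVP//B3LYP-D3(BJ)/def2-SVP in the gas phase that comes to 18.3 kcal/mol. The harmonic treatment of free energy brings a barrier in free energy (harmonic, 1 atm) above the complex of the two partners at ωB97M-V/def2-TZVP//B3LYP-D3(BJ)/def2-SVP in the gas phase that comes to 21.1 kcal/mol. Treating the low modes after Grimme brings a barrier in free energy (low modes after Grimme, 1 atm) above the complex of the two partners at ωB97M-V/def2-TZVP//B3LYP-D3(BJ)/def2-SVP in the gas phase that comes to 20.5 kcal/mol. The standard state remains, and the harmonic treatment now has a barrier in free energy (harmonic, 1 M) above the complex of the two partners at ωB97M-V/def2-TZVP//B3LYP-D3(BJ)/def2-SVP in the gas phase that comes to 21.1 kcal/mol. With the low modes after Grimme, the step has a barrier in free energy (low modes after Grimme, 1 M) above the complex of the two partners at ωB97M-V/def2-TZVP//B3LYP-D3(BJ)/def2-SVP in the gas phase that comes to 20.5 kcal/mol.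

Each kind can also be compared with the electronic energy at the level that produced the geometries. Going from electronic energy to electronic energy with zero-point energy at B3LYP-D3(BJ)/def2-SVP in the gas phase moves the barrier, counted from the complex of the two partners, by 0.2 kcal/mol, which counts as about the same, and going from electronic energy to enthalpy at B3LYP-D3(BJ)/def2-SVP in the gas phase lowers the barrier, counted from the complex of the two partners, by 1.2 kcal/mol. Going from electronic energy to free energy (harmonic, 1 atm) at B3LYP-D3(BJ)/def2-SVP in the gas phase raises the barrier, counted from the complex of the two partners, by 1.6 kcal/mol, and going from electronic energy to free energy (low modes after Grimme, 1 atm) at B3LYP-D3(BJ)/def2-SVP in the gas phase moves the barrier, counted from the complex of the two partners, by 1.0 kcal/mol, which counts as about the same.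

What happens when the structures stay untouched and only the method of evaluating the energy changes? With the saddle point and the minima on both sides kept as optimised at B3LYP-D3(BJ)/def2-SVP, the barrier in electronic energy above the complex of the two partners in the gas phase comes to 18.9 kcal/mol at B3LYP-D3(BJ)/def2-SVP, 17.5 kcal/mol at B3LYP/6-31G(d), 21.3 kcal/mol at ωB97X-D/def2-SVP and 19.5 kcal/mol at ωB97M-V/def2-TZVP. Two of these entries can be set against the level of the geometries. In electronic energy in the gas phase, the change from B3LYP-D3(BJ)/def2-SVP to B3LYP/6-31G(d)//B3LYP-D3(BJ)/def2-SVP lowers the barrier, counted from the complex of the two partners, by 1.4 kcal/mol. In electronic energy in the gas phase, the change from B3LYP-D3(BJ)/def2-SVP to ωB97X-D/def2-SVP//B3LYP-D3(BJ)/def2-SVP raises the barrier, counted from the complex of the two partners, by 2.4 kcal/mol.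

How far does a surrounding continuum move the barrier? Going from the gas phase to a conductor-like polarizable continuum model of toluene at B3LYP-D3(BJ)/def2-SVP, in electronic energy, moves the barrier, counted from the complex of the two partners, by 0.4 kcal/mol, which counts as about the same, and going from the gas phase to the SMD (solvation model based on density) continuum model of toluene at B3LYP-D3(BJ)/def2-SVP, in electronic energy, moves the barrier, counted from the complex of the two partners, by 0.8 kcal/mol, which counts as about the same. The second solvent comes next. Going from the gas phase to a conductor-like polarizable continuum model of acetonitrile at B3LYP-D3(BJ)/def2-SVP, in electronic energy, moves the barrier, counted from the complex of the two partners, by 0.7 kcal/mol, which counts as about the same, and going from the gas phase to the SMD (solvation model based on density) continuum model of acetonitrile at B3LYP-D3(BJ)/def2-SVP, in electronic energy, moves the barrier, counted from the complex of the two partners, by 0.8 kcal/mol, which counts as about the same.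

The path ends at the closed ring. The step shows a reaction energy in electronic energy between the minima at the two ends of the path at B3LYP-D3(BJ)/def2-SVP in the gas phase that comes to -21.2 kcal/mol. The step has a reaction energy in electronic energy between the minima at the two ends of the path at ωB97M-V/def2-TZVP//B3LYP-D3(BJ)/def2-SVP in the gas phase that comes to -32.7 kcal/mol.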